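Bonds to break in `O=[S:4]1(=O)[CH2:7][CH:2]=[CH:6][C:10](c2ccc(F)cc2)=[CH:8][CH2:3]1>>O=[S:4]=O.Fc1ccc(/[C:10](=[CH:6]/[CH:2]=[CH2:7])[CH:8]=[CH2:3])cc1`: C7-S4 and C3-S4. Bonds to make between atoms that start out unbonded: none.

As drawn, from left to right, this step is a cheletropic loss of sulfur dioxide from a 2,7-dihydrothiepine 1,1-dioxide to a hexa-1,3,5-triene whose middle double bond is cis along the chain.

Left side: one molecule, `O=[S:4]1(=O)[CH2:7][CH:2]=[CH:6][C:10](c2ccc(F)cc2)=[CH:8][CH2:3]1`. It is a seven-membered ring, and going round it the atoms run S4, C7, C2, C6, C10, C8, C3 and back to S4. S4 is a sulfone sulfur, with two doubly bonded oxygens and two ring carbons, C7 and C3. Both of those are methylene carbons with two hydrogens each. Each stands between S4 and an alkene carbon: C2 for C7, C8 for C3. The ring's two carbon-carbon double bonds are C2-C6 and C10-C8, joined through the single bond C6-C10. C10 carries the one substituent, a phenyl ring with fluorine para to its bond to C10, while C2, C6 and C8 carry one hydrogen each. C3 is two bonds from C10 and C7 is three, so the two methylene carbons are different as drawn.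

Right side: two molecules. `O=[S:4]=O` is S4 with its two oxygens, bonded to no carbon. `[CH2:7]=[CH:2]/[CH:6]=[C:10](\[CH:8]=[CH2:3])c1ccc(F)cc1` is an open chain of six carbons, with C7 and C3 as its methylene ends. C7-C2 rises to a double bond, C6-C10 rises to a double bond, and C8-C3 rises to a double bond. C2-C6 drops to a single bond, and C10-C8 drops to a single bond. C10, the carbon with the aryl group, is one end of the chain's middle double bond.

Reaction energies are differences between the separate, relaxed molecules of the two sides; electronic energies in the gas phase are used throughout; only the level of the energy changes: the geometries are those of B3LYP-D3(BJ)/def2-SVP.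

This step's reaction energy reads 13.8 kcal/mol at B3LYP-D3(BJ)/def2-SVP and 21.6 kcal/mol at ωB97M-V/def2-TZVP, a shift of +7.8 kcal/mol.

Among the 137 steps counted for this class, the median shift is +7.2 kcal/mol, with eight of ten between +5.3 kcal/mol and +8.6 kcal/mol; this step is among those counted and lies inside that span.

Given a further step of the class, the class's rule gives its reaction energy at ωB97M-V/def2-TZVP as the one at B3LYP-D3(BJ)/def2-SVP plus 7.2 kcal/mol, allowing 1.9 kcal/mol, that span's farthest reach from its median; what the margin covers is the shift's spread among the counted steps, not the error of either level.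

Applied to this step, the rule turns 13.8 kcal/mol into 21.0 kcal/mol (plus 7.2 kcal/mol); the calculation at ωB97M-V/def2-TZVP has 21.6 kcal/mol; the difference, 0.6 kcal/mol, is inside the margin.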